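Two features of the drawn structures frame this case. In the nitrone `C1CC1[N+:2](=[CH2:3])[O-:9]`, the reacting carbon C3 is a plain methylene end, doubly bound to N2. N2 carries the formal positive charge and the cyclopropyl group, and O9 on N2 carries the formal negative charge. The alkyne `Cl[C:4]#[CH:6]` has two distinct ends: C4 bears the chlorine, and C6 bears a single hydrogen. The nitrone offers C3 and O9 as its two termini, the alkyne offers C4 and C6, and two pairings can be drawn.

One pairing is written out in full as `C1CC1[N+:2](=[CH2:3])[O-:9].Cl[C:4]#[CH:6]>>Cl[C:4]1=[CH:6][O:9][N:2](C2CC2)[CH2:3]1`. On the path named substituted carbon at carbon, C3-C4 forms and O9-C6 forms, and the product is `Cl[C:4]1=[CH:6][O:9][N:2](C2CC2)[CH2:3]1`, with the chlorine-bearing ring carbon bound to the methylene carbon. On the path named substituted carbon at oxygen, C3-C6 forms and O9-C4 forms, and the product is `Cl[C:4]1=[CH:6][CH2:3][N:2](C2CC2)[O:9]1`, with the chlorine-bearing ring carbon bound to oxygen. Both products are five-membered rings with N2 and O9 adjacent and the cyclopropyl group on N2. On each path C3-N2 drops to a single bond, and C4-C6 is drawn triple in the alkyne and double in the ring. On each path the reacting atoms form a ring of five atoms at the transition state.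

The blind forecaster reasoned that the chlorine would withdraw electrons by induction and donate through its lone pair, and that the alkyne would stay close to neutral. It reasoned that the larger orbital coefficient should lie on the bare terminus C6 and should match best with C3, while O9 would pair with C4. The forecaster mistakenly argued that the cyclopropyl group next to C3 would make that end the less open one, and that bringing bare C6 there should keep the chlorine away from the cyclopropyl group, which in fact sits on N2 and flanks C3 and O9 alike. It thought that the oxygen end would accept the substituted carbon at no penalty. The forecaster judged that a chlorine on the carbon bound to oxygen would give the more stabilised product, and that part of this stabilisation would reach the transition state. The forecaster expected that the substituted carbon at oxygen path would have the lower barrier. It judged that both effects would be moderate, and that they should open a clear gap between the two barriers.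

Unless something else is named, barriers are counted from the separated molecules and given in electronic energy, in the gas phase, at ωB97M-V/def2-TZVP//B3LYP-D3(BJ)/def2-SVP. The blind forecast that the substituted carbon at oxygen path would have the lower barrier holds: the barrier in electronic energy above the separated molecules at ωB97M-V/def2-TZVP//B3LYP-D3(BJ)/def2-SVP in the gas phase on the substituted carbon at carbon path, 14.1 kcal/mol, is higher than that on the substituted carbon at oxygen path, 12.7 kcal/mol. On the size of the separation, the blind forecast of 2.5 kcal/mol for the gap by which the substituted carbon at oxygen path would lie below the other, both barriers taken in electronic energy above the separated molecules at ωB97M-V/def2-TZVP//B3LYP-D3(BJ)/def2-SVP in the gas phase, came out 1.1 kcal/mol too large, which counts as a hit.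

In the calculation, the barrier in electronic energy above the separated molecules at ωB97M-V/def2-TZVP//B3LYP-D3(BJ)/def2-SVP in the gas phase of the substituted carbon at oxygen path lies 1.4 kcal/mol below that of the substituted carbon at carbon path. The substituted carbon at oxygen path is favoured over the substituted carbon at carbon path, of the paths computed. The products lie beyond both transition states. For `ClC1=CON(C2CC2)C1` and `ClC1=CCN(C2CC2)O1`, the reaction energy in electronic energy between the separate, relaxed molecules of the two sides at ωB97M-V/def2-TZVP//B3LYP-D3(BJ)/def2-SVP in the gas phase on the substituted carbon at carbon path, -55.4 kcal/mol, is higher than that on the substituted carbon at oxygen path, -56.8 kcal/mol.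

What do the two transition states look like? The charges are IAO charges and the bond orders are of Wiberg's kind, in the IAO basis, at B3LYP-D3(BJ)/def2-SVP. As for the position along the path, the transition state is early in both paths. Set side by side, the two paths are about the same in the mean share of their change in bond order that the two forming bonds have made, the charge on C3, the charge on O9 and the synchronicity, all at the transition state. The alkyne carbons remain to be looked at, C4 and C6, whose partners are exchanged between the two paths. Where C4 is the partner of C3 and C6 the partner of O9, the computed transition state has C4 with a charge of -0.14 e at the transition state of the substituted carbon at carbon path and C6 with a charge of -0.18 e. Where C6 is the partner of C3 and C4 the partner of O9, the computed transition state has C6 with a charge of -0.28 e at the transition state of the substituted carbon at oxygen path and C4 with a charge of -0.07 e.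

A further pair of barriers closes the comparison, and the barrier in electronic energy above the separated molecules at B3LYP-D3(BJ)/def2-SVP in the gas phase on the substituted carbon at carbon path, 9.2 kcal/mol, and that on the substituted carbon at oxygen path, 8.4 kcal/mol, are about the same.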